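In `C[C:4](=O)[O:3]/[C:1](C)=[N:8]/c1cc(F)cc(F)c1>>C[C:4](=O)[N:8](c1cc(F)cc(F)c1)[C:1](C)=[O:3]` the bond to make is N8-C4 and the bond to break is O3-C4. As drawn, from left to right, this step is a Mumm rearrangement.

The starting material `C[C:4](=O)[O:3]/[C:1](C)=[N:8]/c1cc(F)cc(F)c1` is an open-chain molecule built around C1. C1 carries a methyl group, a single bond to O3 and a double bond to N8. O3 links C1 to an acetyl group, whose carbonyl carbon is C4. C4 also bears a methyl group and a carbonyl oxygen, and neither of these is touched in this step. N8 has two neighbours as drawn: C1 and an aryl ring. That ring is a six-membered benzene ring with a fluorine on each of the two positions meta to the nitrogen, and none of its bonds changes. N8 carries no hydrogen. C4 and N8 share no bond in the starting material: they are linked through the chain C4, O3, C1, N8.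

The acetyl group has to pass from O3 to N8, from one atom on C1 to the other. O3-C4 breaks and N8-C4 forms. O3 stays on C1, where C1-O3 rises to a double bond, and C1-N8 drops to a single bond. The product `C[C:4](=O)[N:8]([C:1](C)=[O:3])c1cc(F)cc(F)c1` is an imide: N8 now bears two acetyl groups and the aryl ring, and C1 is a new carbonyl carbon that keeps its methyl group. No atom is gained or lost and no hydrogen changes place, so the two structures are isomers.

Geometries from B3LYP-D3(BJ)/def2-SVP; on them electronic energies in the gas phase, barriers from the reactant at its lowest located minimum. At B3LYP-D3(BJ)/def2-SVP this step's barrier is 17.9 kcal/mol, at B3LYP-D3(BJ)/def2-TZVP 18.2 kcal/mol: a move by +0.3 kcal/mol. Its class, 96 steps computed alike, has a median of -0.1 kcal/mol for that change, with eight of ten from -0.6 kcal/mol to +0.5 kcal/mol: this step lies inside that span. The class's median move, -0.1 kcal/mol, is small: what counts on a next step of this class computed alike is the allowance: the barrier at B3LYP-D3(BJ)/def2-SVP with the median added came within 0.6 kcal/mol of the barrier at B3LYP-D3(BJ)/def2-TZVP in eight of ten or more of these steps. For this step the sum is 17.8 kcal/mol and the barrier at B3LYP-D3(BJ)/def2-TZVP 18.2 kcal/mol: 0.4 kcal/mol apart, within the allowance; with nothing added the two barriers lie 0.3 kcal/mol apart; this step is itself among the 96 steps counted.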